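Two bonds have to be made in `[CH:6]#[N+:4][S-:7].CO[C:9]1=[CH:8]CCCC1=O>>CO[C@@:9]12C(=O)CCC[C@@H:8]1[CH:6]=[N:4][S:7]2`: C6-C8 and S7-C9, and no bond is broken outright. As drawn, from left to right, this step is a 1,3-dipolar cycloaddition of a nitrile sulfide to an alkene.

What are you looking at on the left? That molecule is a chain of three atoms, C6, N4 and S7. C6 carries one hydrogen and a triple bond to N4. N4 bears the formal plus charge, and S7, joined to N4 by a single bond, bears the formal minus charge. The other molecule is a six-membered carbon ring with a ketone group and one double bond, C8-C9. What stands at the two ends of that double bond? C9 bears a methoxy group and is joined directly to the ketone carbon. C8 bears one hydrogen and a methylene group, one of three that lead round the ring to the ketone carbon.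

Which end of the chain meets which end of the double bond? C6, the carbon end, joins C8, and S7, the sulfur end, joins C9, the carbon with the methoxy group. C6-N4 drops to a double bond. C8-C9 drops to a single bond.

What is new on the right? You now have a five-membered ring of C6, N4, S7, C9 and C8, sharing C8-C9 with the six-membered ring. C9 bears sulfur, the methoxy group, the ketone carbon and C8, and C8 still has its hydrogen. N4 and S7 carry no formal charge, and both C8 and C9 are stereocentres as drawn.

Electronic energies in the gas phase, barriers from the complex of the two partners; both levels on geometries from B3LYP-D3(BJ)/def2-SVP. The two molecules first bind to a complex that lies 3.9 kcal/mol below them at M06-2X/def2-TZVP; from the separated molecules the saddle point stands at 8.8 kcal/mol: the barriers here count from the complex, where the climb starts. From M06-2X/def2-TZVP to ωB97M-V/def2-TZVP this step's barrier goes from 12.7 kcal/mol to 11.9 kcal/mol: by -0.8 kcal/mol. The class's own record, 667 steps computed alike: a median move of -0.9 kcal/mol, eight of ten from -1.5 kcal/mol to -0.3 kcal/mol: this step lies inside that span. For a next step of this class computed alike: add the class's median to the barrier at M06-2X/def2-TZVP and allow for 0.6 kcal/mol: in eight of ten or more of these steps the sum lay that near the barrier at ωB97M-V/def2-TZVP. For this step the sum is 11.8 kcal/mol and the barrier at ωB97M-V/def2-TZVP 11.9 kcal/mol: 0.1 kcal/mol apart, within the allowance; without the median added the miss is 0.8 kcal/mol; this step is one of the 667 steps counted.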